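We begin with the rings of `c12cc[c:7]([CH2:1][N:3]([C:2](=[O:6])[CH2:5]C)[C@H:4]3CNCC3)cc2cccc1`, molecule A: a naphthalene of two fused six-membered rings and a five-membered pyrrolidine ring, joined through N3. That nitrogen holds C1, a methylene bonded to the naphthalene at C7, and C4, a methine carbon of the pyrrolidine. N3 is also bonded to the carbonyl carbon C2, which carries O6 and an ethyl chain starting at C5.

Next comes `c1c(cc(cc1)[CH2:12][N:8]([C:13]([c:10]1sc2c(cccc2)c1)=[O:9])[C@H:11](C)c1ccc(F)cc1)C(=O)O`, molecule B, with a benzothiophene, in which a five-membered sulfur ring is fused to a benzene ring. This ring system reaches the carbonyl carbon C13 through C10, and C13 is bonded to O9 and N8. N8 holds C11, a methine carbon bearing a methyl group and a fluorine-substituted benzene ring, and C12, a methylene leading to a benzene ring with a carboxylic acid group.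

At the moving part, the two drawings share a pattern: a carbonyl carbon bonded to a nitrogen that bears one methylene and one methine carbon. They part at the carbonyl carbon, which holds an ethyl chain in molecule A and an aromatic ring in molecule B.

In each the step is a turn around the bond from carbon to nitrogen of a tertiary amide.

We need one consistent source for every point on the board.

The source of the structures and energies is a neural network potential, OrbMol v2.

Now we mark the carbonyl oxygen of molecule A. Which nitrogen substituent faces it at each end of the motion? C4 and C1 of molecule A trade places: C4 is on the side of O6 before the turn, C1 after the turn. C2-N3 of molecule A goes from 1.36 Å before the turn to 1.44 Å at the transition state and to 1.37 Å after the turn. The group joined through C5-C2 of molecule A turns as well, and the group joined through C1-C7 of molecule A turns as well. C5 starts the ethyl chain, and C7 belongs to the naphthalene.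

We draw the same marks on molecule B. C11 and C12 of molecule B trade places: C11 is on the side of O9 before the turn, C12 after the turn. C13-N8 of molecule B moves from 1.36 Å through 1.44 Å in the transition state to 1.37 Å. A turn about C13-C10 of molecule B comes with the motion. That bond holds the benzothiophene to the carbonyl carbon.

We pause over where our values come from.

OrbMol v2 was fitted to ωB97M-V in def2-TZVPD.

Energies go on the board next, on one common footing.

Barriers count from the starting form, in gas-phase electronic energy.

We write down a climb of 19.5 kcal/mol to the saddle point for molecule A and, beside it, a saddle point 12.3 kcal/mol above the start for molecule B.

One starting conformer of each molecule was followed.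

Counted from the start, the final form of molecule A is 4.7 kcal/mol higher, and the second minimum of molecule B sits 2.1 kcal/mol above the first.

Each molecule has one located saddle point here, and more may exist.

Now we set the two columns side by side.

Molecule A has the higher barrier, 7.2 kcal/mol above that of molecule B.

We look back over both drawings, from the substituents on each nitrogen out to the far rings.

These molecules differ in more than the groups next to the axis.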